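A student asks: in `Fc1c(ccc2c1[n:1]cc(NC(=O)c1snnc1C(C)C)c2)F.[CH3:9][Br:5]>>O=C(Nc1c[n+:1]([CH3:9])c2c(c(F)ccc2c1)F)c1snnc1C(C)C.[Br-:5]`, what changes at the ring nitrogen, and how large is the barrier?

Begin with what the drawing gives. N1 sits in a six-membered ring fused to a second six-membered ring, and that second ring carries two fluorine atoms on adjacent carbons. N1 has two ring neighbours: a carbon bearing hydrogen and a fusion carbon. The carbon next to that fusion carbon holds one of the fluorines. The amide nitrogen stands on the ring carbon beyond the one bearing hydrogen, and the amide carbonyl links to a five-membered ring with sulfur, two nitrogens and an isopropyl group. On the other partner, C9 carries three hydrogens and Br5. In the product, N1 bears a formal positive charge and C9 is its methyl group, while Br5 is a bromide anion. So N1-C9 forms and C9-Br5 breaks.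

In kind, the step is an SN2 attack on an alkyl halide by a pyridine-type ring nitrogen.

Three questions remain open. How long are the two bonds at the saddle point, which partner gives electrons, and how high is the barrier?

Take the two outer pictures for reference. The bromomethane has C9-Br5 of length 1.94 Å at the reactant end. The product has N1-C9 at 1.48 Å in the path's last minimum.

Between those pictures, the calculation places N1-C9 at 1.87 Å and C9-Br5 at 2.55 Å in the transition state. How do the three atoms line up there? The computed structure shows an angle N1-C9-Br5 of 175° at the saddle point.

How far has each bond changed? A word on terms: Wiberg bond orders and charges stem from GFN2-xTB. The computed structure carries an N1-C9 bond order of 0.49 at the saddle point and a C9-Br5 bond order of 0.42.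

Which partner gives electrons? The substrate has given up charge at the saddle point, and the bromomethane has taken up charge at the saddle point.

That leaves the height. The origin of both energies and geometries is OrbMol v2 (a neural network potential). Note that barriers start from the partners' complex, as gas-phase free energy (298 K and 1 atm, Grimme's treatment of low modes), if nothing else is said. For this step the calculation arrives at a 39.3 kcal/mol barrier. The path began from one starting conformer. The potential imitates ωB97M-V/def2-TZVPD.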